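A careful reader starts with the orbitals, and with the names of the two molecules that own them: partner A is `[O-:1][N+:3]#[C:9]C1CC1`, which bears O1, N3 and C9, and partner B is `C[C:2](C)=[S:8]`, which bears C2 and S8. For partner A the calculation places the HOMO of partner A at -6.5 eV at B3LYP-D3(BJ)/def2-SVP and the LUMO of partner A at 0.4 eV at B3LYP-D3(BJ)/def2-SVP. Partner B has the HOMO of partner B at -5.8 eV at B3LYP-D3(BJ)/def2-SVP and the LUMO of partner B at -1.9 eV at B3LYP-D3(BJ)/def2-SVP. Which filled orbital lies closest to which empty one? The gap from the HOMO of partner B to the LUMO of partner A at B3LYP-D3(BJ)/def2-SVP, 6.2 eV, is larger than the gap from the HOMO of partner A to the LUMO of partner B at B3LYP-D3(BJ)/def2-SVP, 4.7 eV. That is a statement about the separate molecules, and it leaves open what happens once they meet.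

What has to happen is in the drawing: `C1CC1[C:9]#[N+:3][O-:1].C[C:2](C)=[S:8]>>C[C:2]1(C)[O:1][N:3]=[C:9](C2CC2)[S:8]1`. As drawn, from left to right, this step is a 1,3-dipolar cycloaddition of a nitrile oxide to a thiocarbonyl group.

Two bonds form: C9-S8 and O1-C2. S8-C2 drops to a single bond. C9-N3 is drawn triple on the left and double on the right. The product holds a ring of five atoms: C2, O1, N3, C9 and S8. C9 carries a three-membered carbon ring, and C2 carries two methyl groups. Three things remain open. Does one new bond run ahead of the other? Where between the two ends does the transition state lie? What does the climb cost?

Start with the geometry. The optimised saddle point has C9-S8 at 2.48 Å and O1-C2 at 2.27 Å at the transition state. The product end has a C9-S8 distance of 1.77 Å at the product end of the path and an O1-C2 distance of 1.44 Å. What motion carries the system across? The structure has a single imaginary frequency of 302i cm-1. Of the stretching of the two forming bonds in the imaginary mode, O1-C2 makes up 51%.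

How much bonding do those distances amount to? A scale is needed here, and the charges are IAO charges and the bond orders are of Wiberg's kind, in the IAO basis, at B3LYP-D3(BJ)/def2-SVP. The saddle point shows a C9-S8 bond order of 0.25 at the transition state and an O1-C2 bond order of 0.23. As a share of the whole change, C9-S8 stands at 24% of its change in bond order, and O1-C2 stands at 24% of its change in bond order. Which new bond has come further? At the transition state, O1-C2 and C9-S8 are about equally far along. And the bonds that give up order? There the calculation has a C9-N3 bond order of 2.15 at the transition state, an S8-C2 bond order of 1.57 and an O1-N3 bond order of 1.38. Where does that leave the saddle point on the path? The transition state is early, and along the path the bonds change in one stage.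

Does charge shift at the atoms that meet? The calculation pairs O1 with a charge of -0.40 e at the reactant end of the path with O1 with a charge of -0.33 e at the transition state. At the other partner it pairs S8 with a charge of -0.11 e at the reactant end of the path with S8 with a charge of -0.14 e at the transition state.

Now the energies, and a word on how they are counted: the level is ωB97M-V/def2-TZVP//B3LYP-D3(BJ)/def2-SVP in the gas phase, the energies are given in electronic energy and a barrier is counted from the separated molecules, unless something else is named. What does it cost to bend each partner into its shape at the saddle point? The electronic distortion energy of partner A at B3LYP-D3(BJ)/def2-SVP in the gas phase, 13.1 kcal/mol, is larger than that of partner B, 3.4 kcal/mol. What do the bent partners get back from each other? The calculation has an electronic interaction energy of -17.4 kcal/mol between the two distorted partners at the transition state at B3LYP-D3(BJ)/def2-SVP in the gas phase.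

How high, then, is the climb? The path has a barrier of 2.8 kcal/mol at ωB97M-V/def2-TZVP//B3LYP-D3(BJ)/def2-SVP in the gas phase, in electronic energy, above the separated molecules. Where does the step end? It closes with a -48.4 kcal/mol reaction energy at ωB97M-V/def2-TZVP//B3LYP-D3(BJ)/def2-SVP in the gas phase, in electronic energy, between the separate, relaxed molecules of the two sides.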